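We put the reaction up as drawn: `C[CH:1](C)C.[H]/N=[C-:4]/[NH+:8]=[N:2]\C>>[H]/N=[C:4](/[NH:8][NH:2]C)[C:1](C)(C)C`. Of the nitrogen atoms in the chain of the charged partner, is it the protonated central nitrogen whose charge turns negative by the largest amount on the way to the transition state?

One molecule is isobutane with its tertiary hydrogen, the other a chain of imine nitrogen, formally anionic carbon, formally cationic nitrogen and methylated nitrogen. C1-C4 forms, N2-H1 forms, and C1-H1 breaks. For names, partner A is `[H]/N=[C-:4]/[NH+:8]=[N:2]\C`, which bears N2, C4 and N8, and partner B is `C[CH:1](C)C`, which bears C1 and H1. In the calculation at the reactant end of the path the two partners lie side by side in one complex.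

The IAO charges on the named atoms, at B3LYP-D3(BJ)/def2-SVP, in e, each at the reactant end of the path, at the transition state and at the product end: C4 0.00, 0.16, 0.24; C1 -0.07, -0.08, 0.02; H1 0.12, 0.17, 0.23; N2 -0.27, -0.33, -0.30; N8 -0.02, -0.16, -0.27. N8 is the nitrogen drawn with the positive formal charge, bonded to C4 on one side and to N2 on the other, and the largest shift toward negative charge among the named atoms on the way to the transition state is N8's: 0.14 e. N8 is no end of C1-H1 or of C1-C4; it sits next to C4, the chain end of C1-C4, and lies in the other molecule from C1-H1. C4 is the carbon drawn with the negative formal charge, between the imine nitrogen and N8, and on the way to the transition state C4 has become more positive by 0.16 e: the largest such shift among the named atoms. Across the gap between the tert-butyl carbon and the chain, neither partner's net charge reaches 0.05 e at the transition state.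

The Wiberg bond orders (IAO basis, at B3LYP-D3(BJ)/def2-SVP) of the bonds that change, again at the reactant end of the path, the transition state and the product end: C1-C4 0.00, 0.24, 0.94; N2-H1 0.01, 0.42, 0.91; C1-H1 0.92, 0.48, 0.00; N8-N2 1.41, 1.11, 1.02. H1 is the single hydrogen on the tertiary carbon C1, and C4 is the carbon that receives the tert-butyl group; at the transition state C1-H1, which breaks, has gone through 48% of its change in bond order, the most among the bonds that form or break, and C1-C4, which forms, through 26%, the least. For the shapes of the alkane and the nitrogen chain, to reach its shape at the transition state partner B needs 27.1 kcal/mol of electronic energy and partner A 25.1 kcal/mol at B3LYP-D3(BJ)/def2-SVP in the gas phase: the larger part of the distortion is partner B's. For the whole step at C1, C4, N2 and H1 we have a barrier of 27.2 kcal/mol in electronic energy above the separated molecules at ωB97M-V/def2-TZVP//B3LYP-D3(BJ)/def2-SVP in the gas phase.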